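`C/[CH:7]=[CH:8]/[O:1][CH2:3][CH:2]=[CH2:9]>>C[C@H:7]([CH2:9][CH:2]=[CH2:3])[CH:8]=[O:1]`

`CO/[CH:7]=[CH:8]/[O:1][CH2:3][CH:2]=[CH2:9]>>CO[C@@H:7]([CH2:9][CH:2]=[CH2:3])[CH:8]=[O:1]`

Taken from left to right as drawn, the one reaction is a Claisen-type [3,3]-sigmatropic rearrangement of an allyl vinyl or allyl aryl ether, sulfide or amine and so is the other.

One group is swapped: the methyl member has a methyl group on C7 where the methoxy member has a methoxy group, bound to C7 through its oxygen. For both members, the left-hand side is an open-chain ether: O1 links C8, one end of the double bond between C7 and C8, to C3 of an allyl unit whose double bond lies between C2 and C9. The right-hand side is an aldehyde with C8 as its carbonyl carbon; C7 carries C8 and, through C9, the new alkene between C2 and C3. C7-C9 forms. O1-C3 breaks. C8-O1 rises to a double bond, C3-C2 rises to a double bond, C7-C8 drops to a single bond, C2-C9 drops to a single bond. The changed group sits directly on C7 on both sides: on the left-hand side at the alkene end remote from O1, on the right-hand side on the carbon bearing the new bond to C9.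

Structures are not part of the comparison: reactants and products are the gas-phase ones in both media; which member has the lower, that is the more negative, reaction energy is said only for differences above 1.0 kcal/mol; the four reaction energies are electronic energies, computed at B3LYP-D3(BJ)/def2-SVP; right-hand side less left-hand side, taken between the reactant and the product, each at its lowest located minimum: that is either member's reaction energy.

For the reaction energy in the gas phase the calculation returns -15.4 kcal/mol for the methyl member and -17.6 kcal/mol for the methoxy member, so that the methoxy member lies 2.2 kcal/mol lower.

In a conductor-like polarizable continuum model of acetonitrile, -16.9 kcal/mol is computed as the reaction energy of the methyl member, -18.2 kcal/mol as that of the methoxy member; the methoxy member's reaction energy is the lower of the two, by 1.3 kcal/mol.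

Run the methoxy member's reaction forwards and the methyl member's backwards, on paper: the energy of that exchange is the methoxy member's reaction energy less the methyl member's.

The shifts from the gas phase to the conductor-like model of acetonitrile are -1.5 kcal/mol (the methyl member) and -0.6 kcal/mol (the methoxy member); the difference between the two changes by 0.9 kcal/mol, from -2.2 kcal/mol to -1.3 kcal/mol.

Within the class (1,477 counted pairs from 1,515 reactions), the median sizes are 1.1 kcal/mol for the shift of a reaction energy and 0.5 kcal/mol for the change of a difference; in eight pairs out of ten the change stays at 1.1 kcal/mol or less; a lower member is named in the gas phase in 1,083 pairs; in the conductor-like model of acetonitrile that member stays lower in 952, gives way in none, and the call is too close in 131; that count includes this pair.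

Given a further pair from this class, take the difference in the conductor-like model of acetonitrile to be its value in the gas phase: within 1.1 kcal/mol of that value eight times out of ten; the lower member stays the lower in 952 of 1,083 pairs that can be ranked; one reaction energy alone shifts by 1.1 kcal/mol in the median, at least double the 0.5 kcal/mol of a difference; what is measured is the change of medium, not the error of the continuum model.

This pair's own difference changes by 0.9 kcal/mol between the two settings, within the rule's 1.1 kcal/mol; in the gas phase as in the conductor-like model of acetonitrile, the lower reaction energy belongs to the methoxy member.

How often such an estimate holds was counted on some computed cases of the class; for further cases it may hold less often.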